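Which bonds have to be made, and which have to change, in `C=CC[N+:6](=[CH2:1])[O-:5].Br[C:2]#[CH:7]>>C=CC[N:6]1[CH2:1][C:2](Br)=[CH:7][O:5]1`? Two new bonds are needed: C1-C2 forms, and O5-C7 forms. Does any bond break outright? None does as drawn. C1-N6 drops to a single bond, and C2-C7 drops to a double bond.

Now look at what you start from. On the left stands the nitrone `C=CC[N+:6](=[CH2:1])[O-:5]`. You can see that N6 carries three things: the allyl group, O5, and the methylene end C1, joined to N6 by a double bond. As drawn, N6 bears a formal plus charge and O5 a formal minus charge. The other partner is `[CH:7]#[C:2]Br`, an alkyne with two different ends: C2 bears the bromine and C7 bears a hydrogen.

Which end of the alkyne meets which end of the nitrone? The product as drawn tells you: `C=CC[N:6]1[CH2:1][C:2](Br)=[CH:7][O:5]1`. C1 is bonded to C2, the carbon with the bromine, and O5 is bonded to C7, the carbon with the hydrogen. Count around the ring and you pass N6, C1, C2, C7 and O5, then back to N6: five atoms, with N6 bonded directly to O5. And the formal charges? They are gone from the drawing of the product. C1 now has single bonds to N6 and C2, and the one double bond of the ring lies between C2 and C7. The allyl group on N6 is the same on both sides of the arrow, and its carbon-carbon double bond takes no part. C1-C2 and O5-C7 form in the same step.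

So how high is the pass on the way to that ring?

Energies are electronic, at B3LYP-D3(BJ)/def2-SVP; the barrier is counted from the complex of the two partners; each number in a solvent rests on single points at the gas-phase geometries and is set against the gas phase; 0.5 kcal/mol or less counts as about the same. At the saddle point C1, C2, C7, O5 and N6 form a ring of five atoms. The calculation gives the step a barrier of 14.8 kcal/mol in the gas phase. In acetonitrile the conductor-like model raises the barrier by 1.4 kcal/mol and SMD leaves it unchanged to the tenth of a kcal/mol: the second counts as about the same as in the gas phase. In toluene the conductor-like model raises the barrier by 0.8 kcal/mol and SMD lowers it by 0.2 kcal/mol: the second counts as about the same as in the gas phase. In the conductor-like model the barrier comes out 0.6 kcal/mol higher in acetonitrile than in toluene. By charge is meant the IAO charge. The labelled atoms are C1, C2, C7, O5 and N6 as drawn: C1-C2 and O5-C7 are the new bonds, C1-N6 drops to a single bond, C2-C7 drops to a double bond, and N6-O5 is drawn single on both sides. Signs aside, the labelled atoms bear 0.25 e less charge at the transition state than at the reactant end of the path. Take 100 steps computed alike whose labelled atoms bear over 0.10 e less charge, signs aside, at the transition state: acetonitrile in the conductor-like model lowers the barrier in 31 of them, leaves it about the same in 36 and raises it in 33; this step is among the 33 with the higher barrier; in SMD acetonitrile leaves this step's barrier about the same.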